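`COC[C:6]1([C:5](=O)[N:3]=[N+:7]=[N-:4])CC1>>COC[C:6]1([N:3]=[C:5]=O)CC1.[N:7]#[N:4]`

`COc1ccccc1[C:6]1([C:5](=O)[N:3]=[N+:7]=[N-:4])CC1>>COc1ccccc1[C:6]1([N:3]=[C:5]=O)CC1.[N:7]#[N:4]`

Each of the two reactions drawn here, read from left to right, is a Curtius rearrangement.

Both reactions start from the same core: a three-membered carbon ring in which one ring carbon, C6, carries an acyl azide. That chain runs from C6 to the carbonyl carbon C5, then on through N3 and N7 to the terminal N4. The other two ring carbons are plain methylene groups, and no bond to them changes in the drawing. The bond changes read the same way for the methoxymethyl member and the 2-methoxyphenyl member. C6-C5 breaks and C6-N3 forms, which hands the ring carbon from the carbonyl carbon to the neighbouring nitrogen. N3-N7 breaks, and N7 and N4 leave as a molecule of nitrogen. C5-N3 rises to a double bond, N7-N4 rises to a triple bond, and C5 keeps its oxygen.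

The one thing changed is the other substituent on C6, the atom that gains N3 and gives up C5. The methoxymethyl member has a methylene group on C6, and that methylene carries a methoxy oxygen. The 2-methoxyphenyl member has a benzene ring bonded to C6 through one ring carbon, with the methoxy group on the adjacent ring carbon. Each reaction gives two products: nitrogen and an isocyanate in which N3 is bonded to C6, and C5 is bonded to N3 and to oxygen, with the three-membered ring and the changed group still on C6.

No structure is optimised anew in the solvent model: the geometries are the gas-phase ones; a barrier means, for both members, the height above the reactant at its lowest located minimum; which barrier is the lower is said only for gaps over 1.0 kcal/mol; the numbers compared are electronic energies at B3LYP-D3(BJ)/def2-SVP.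

The methoxymethyl member's barrier stands at 41.2 kcal/mol and the 2-methoxyphenyl member's at 39.9 kcal/mol in the gas phase; between the two lies a gap of 1.3 kcal/mol, the 2-methoxyphenyl member being the lower.

In a conductor-like polarizable continuum model of acetonitrile the calculation gives 38.8 kcal/mol for the methoxymethyl member and 38.2 kcal/mol for the 2-methoxyphenyl member; at 0.6 kcal/mol apart the two are too close to call.

The methoxymethyl member's barrier moves by -2.4 kcal/mol from the gas phase to the conductor-like model of acetonitrile, the 2-methoxyphenyl member's by -1.7 kcal/mol; taken as the 2-methoxyphenyl member's barrier less the methoxymethyl member's, the gap is -1.3 kcal/mol in the gas phase and -0.6 kcal/mol in the conductor-like model of acetonitrile, a move of 0.7 kcal/mol.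

With 238 pairs of 183 reactions of this class counted, the median size of a barrier's move is 1.4 kcal/mol, that of a gap's move 0.3 kcal/mol; 0.7 kcal/mol or less is the move of eight gaps in ten; where the gap is called in the gas phase, in 100 pairs, the order holds in the conductor-like model of acetonitrile in 85, turns in none and is too close to call in 15; the class's count takes in this pair too.

For a further pair of this class, the gap in the conductor-like model of acetonitrile is estimated as the gap in the gas phase, plus or minus 0.7 kcal/mol in eight cases of ten; the barriers themselves move at least twice as far: 1.4 kcal/mol in the median against 0.3 kcal/mol; these numbers are on the change of medium alone, not on how true the continuum model is.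

The gap of this pair moves by 0.7 kcal/mol, which lies within the 0.7 kcal/mol that covers eight cases of ten; and the order that is called in the gas phase cannot be called in the conductor-like model of acetonitrile.

How often such an estimate holds was counted on some computed cases of the class; for further cases it may hold less often.

The gas-phase barriers are better taken from ωB97M-V/def2-TZVP, which on the same geometries gives 32.3 kcal/mol for the methoxymethyl member and 32.4 kcal/mol for the 2-methoxyphenyl member. By those values the two barriers are too close to rank.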